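`CO[C:8](=O)[C@@:3]1(C)[CH:6]=[CH:1][CH:7]=[C:5]1CC#N`

What sits on the reacting atoms? C3 carries a methyl group and the ester group, which is attached through its carbonyl carbon C8. On one side of C3 stands C6, which bears one hydrogen. On the other side stands C5, which bears the cyanomethyl group. The step as drawn is `CO[C:8](=O)[C@@:3]1(C)[CH:6]=[CH:1][CH:7]=[C:5]1CC#N>>CO[C:8](=O)[C@@H:6]1[C:3](C)=[C:5](CC#N)[CH:7]=[CH:1]1`. As drawn, from left to right, this step is a [1,5]-sigmatropic shift of an acyl group around a cyclopentadiene ring. In the drawing C8-C3 breaks and C8-C6 forms. C3-C5 and C1-C7 each rise to a double bond, and C6-C1 and C7-C5 each drop to a single bond.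

What could be said from the drawing alone? The forecaster reasoned that the carbonyl carbon could bridge C3 and C6 at the saddle point. The forecaster expected this to make the ester shift easier than a methyl or hydrogen shift on the same ring, but was mistaken about hydrogen, which is known to migrate more readily than an ester group. It thought that two groups on C3 should help to free the ester carbon. The barrier should then lie below that of a plain alkyl shift. The forecaster expected a more stable product since its diene would carry more substituents and the ester group would sit on a tertiary carbon.

How high is the climb, and from where is it counted? Barriers are counted from the reactant at its lowest located minimum; unless something else is named they are given in electronic energy, in the gas phase, at ωB97M-V/def2-TZVP//B3LYP-D3(BJ)/def2-SVP. In the calculation the step has to pass a 32.0 kcal/mol barrier in electronic energy above the reactant at its lowest located minimum at ωB97M-V/def2-TZVP//B3LYP-D3(BJ)/def2-SVP in the gas phase. On the height of that climb, the blind forecast of 27.0 kcal/mol for the barrier in electronic energy above the reactant at its lowest located minimum at ωB97M-V/def2-TZVP//B3LYP-D3(BJ)/def2-SVP in the gas phase was 5.0 kcal/mol too low.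

How much of that number hangs on the method, with the structures left alone? Keeping the structures of the saddle point and of the minima on both sides as B3LYP-D3(BJ)/def2-SVP gave them, the barrier in electronic energy above the reactant at its lowest located minimum in the gas phase is 29.8 kcal/mol at B3LYP-D3(BJ)/def2-SVP, 29.9 kcal/mol at B3LYP/6-31G(d), 31.0 kcal/mol at ωB97X-D/def2-SVP, 31.4 kcal/mol at ωB97X-D/def2-TZVP and 32.0 kcal/mol at ωB97M-V/def2-TZVP. Set against the level that produced the geometries, going from B3LYP-D3(BJ)/def2-SVP to B3LYP/6-31G(d)//B3LYP-D3(BJ)/def2-SVP, in electronic energy in the gas phase, moves the barrier, counted from the reactant at its lowest located minimum, by 0.1 kcal/mol, which counts as about the same. A second functional brings a shift of its own: going from B3LYP-D3(BJ)/def2-SVP to ωB97X-D/def2-SVP//B3LYP-D3(BJ)/def2-SVP, in electronic energy in the gas phase, raises the barrier, counted from the reactant at its lowest located minimum, by 1.2 kcal/mol. The same functional on the other basis set comes next: going from B3LYP-D3(BJ)/def2-SVP to ωB97X-D/def2-TZVP//B3LYP-D3(BJ)/def2-SVP, in electronic energy in the gas phase, raises the barrier, counted from the reactant at its lowest located minimum, by 1.6 kcal/mol.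

Does a surrounding medium alter the count? For one solvent, going from the gas phase to a conductor-like polarizable continuum model of toluene at B3LYP-D3(BJ)/def2-SVP, in electronic energy, moves the barrier, counted from the reactant at its lowest located minimum, by 0.6 kcal/mol, which counts as about the same. A second model of that solvent gives its own figure: going from the gas phase to the SMD (solvation model based on density) continuum model of toluene at B3LYP-D3(BJ)/def2-SVP, in electronic energy, moves the barrier, counted from the reactant at its lowest located minimum, by 0.8 kcal/mol, which counts as about the same. The other solvent needs checking as well, and here going from the gas phase to a conductor-like polarizable continuum model of acetonitrile at B3LYP-D3(BJ)/def2-SVP, in electronic energy, lowers the barrier, counted from the reactant at its lowest located minimum, by 1.1 kcal/mol. Its second model completes the set: going from the gas phase to the SMD (solvation model based on density) continuum model of acetonitrile at B3LYP-D3(BJ)/def2-SVP, in electronic energy, lowers the barrier, counted from the reactant at its lowest located minimum, by 1.4 kcal/mol.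

Where does the step lead? The path has a reaction energy of -0.8 kcal/mol in electronic energy between the minima at the two ends of the path at ωB97M-V/def2-TZVP//B3LYP-D3(BJ)/def2-SVP in the gas phase. The calculation also arrives at a reaction energy of -0.6 kcal/mol in electronic energy between the minima at the two ends of the path at B3LYP-D3(BJ)/def2-SVP in the gas phase. The two isomers show a reaction energy of -1.0 kcal/mol in electronic energy between the separate, relaxed molecules of the two sides at ωB97M-V/def2-TZVP//B3LYP-D3(BJ)/def2-SVP in the gas phase. The blind forecast of -4.0 kcal/mol for the reaction energy in electronic energy between the separate, relaxed molecules of the two sides at ωB97M-V/def2-TZVP//B3LYP-D3(BJ)/def2-SVP in the gas phase was 3.0 kcal/mol too low.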